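`Br[c:11]1[n:4][n:9][cH:10][n:7][n:8]1.CO[C:2]#[CH:3]>>CO[C:2]1=[CH:3][C@@H:10]2[N:9]=[N:4][C@@:11]1(Br)[N:8]=[N:7]2`

`CC(C)C[c:11]1[n:4][n:9][cH:10][n:7][n:8]1.CO[C:2]#[CH:3]>>CO[C:2]1=[CH:3][C@H:10]2[N:9]=[N:4][C@:11]1(CC(C)C)[N:8]=[N:7]2`

As drawn, from left to right, either reaction is a Diels-Alder reaction of an azine with an alkyne.

The bromo member and the isobutyl member share one alkyne and one ring skeleton. The alkyne carries a methoxy group on C2 and a hydrogen on C3. The azine in each is a six-membered ring of four nitrogen atoms, N4, N9, N7 and N8, and two carbon atoms, C10 and C11; C10 carries a hydrogen in both. In both reactions, C11-C2 forms and C10-C3 forms, each a new carbon-carbon bond between an alkyne carbon and a ring carbon. No bond breaks as drawn. C2-C3, a triple bond in the alkyne, stands as a double bond in the product. N4-N9 and N8-N7 are double bonds in the product, and C11-N4, C11-N8, N9-C10 and N7-C10 are single bonds there. The one change lies on C11, an atom that gains a bond: the bromo member has a bromine atom there, the isobutyl member an isobutyl group. Each product is a bicycle with C10 and C11 as bridgeheads, joined by three two-atom bridges: C2 and C3, N4 and N9, N7 and N8.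

No lower barrier is named where the two lie within 1.0 kcal/mol; either member's barrier starts from the separated molecules; both kinds of energy rest on the geometries computed at B3LYP-D3(BJ)/def2-SVP, and the harmonic frequencies are computed there too; the numbers compared are barriers at B3LYP-D3(BJ)/def2-SVP in the gas phase; a free energy here means 298.15 K and an ideal gas at 1 atm for every molecule; the free energy, unlike the electronic energy, counts that two separate molecules give up free motion to reach one saddle point.

The barriers in electronic energy are 9.7 kcal/mol for the bromo member and 13.1 kcal/mol for the isobutyl member; the bromo member's is the lower by 3.4 kcal/mol.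

The bromo member comes to a barrier of 23.4 kcal/mol in free energy, the isobutyl member to one of 27.2 kcal/mol; the gap is 3.8 kcal/mol, and the lower barrier is the bromo member's.

The change from electronic energy to free energy moves the bromo member's barrier by +13.7 kcal/mol and the isobutyl member's by +14.1 kcal/mol; with its sign, as the isobutyl member's barrier less the bromo member's, the gap reads +3.4 kcal/mol and then +3.8 kcal/mol: a move of 0.4 kcal/mol.

For the 150 pairs counted in this class, which 119 reactions make up, a single barrier moves by a median of 13.5 kcal/mol, the gap of a pair by a median of 1.1 kcal/mol, signs left aside; eight of ten gaps stay within 1.7 kcal/mol; the order that is called in electronic energy, in 74 pairs, stands in free energy in 43, is turned round in 1 and is too close to call in 30; the class's count takes in this pair too.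

If a further pair of this class is in question, the gap in free energy is usually found within 1.7 kcal/mol of the gap in electronic energy; a barrier by itself moves by 13.5 kcal/mol in the median, at least twice as far as a gap (1.1 kcal/mol); how true the harmonic treatment is lies outside these numbers.

The gap of this pair moves by 0.4 kcal/mol, which lies within the 1.7 kcal/mol that covers eight cases of ten; the bromo member has the lower barrier in electronic energy and in free energy alike: the order holds.

How often such an estimate holds was counted on some computed cases of the class; for further cases it may hold less often.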